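`CC(=O)[CH:2]=[N+:4]=[N-:8].COC(=O)O[CH:7]=[C:9](C)C`

I look at the drawing. C2 carries an acetyl group and one hydrogen, and it is tied to N4, with N8 at the end of the chain. C7 carries one hydrogen and the oxygen of a carbonate group. C9 carries two methyl groups. The step as drawn is `CC(=O)[CH:2]=[N+:4]=[N-:8].COC(=O)O[CH:7]=[C:9](C)C>>COC(=O)O[C@@H:7]1[N:8]=[N:4][C@H:2](C(C)=O)[C:9]1(C)C`. C2-C9 forms and N8-C7 forms. C2-N4 drops to a single bond, and C9-C7 drops to a single bond. A ring of five atoms closes.

The step drawn here, read from left to right, is a 1,3-dipolar cycloaddition of a diazo compound to an alkene.

What should the climb cost? The forecaster reasoned that the acetyl group would make this a relatively unreactive dipole. It reasoned that the dipole would have to push past the two methyl groups on C9. It also reasoned that the acetyl conjugation would be partly broken as C2 rehybridized. The forecaster judged that both features should raise the barrier. The forecaster reasoned that turning two pi bonds into two sigma bonds should release energy. It expected the quaternary center, the eclipsing methyl groups and the lost conjugation to trim that release.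

Now I need an energy. What follows is electronic energy at ωB97M-V/def2-TZVP on geometries from B3LYP-D3(BJ)/def2-SVP in the gas phase, with each barrier counted from the separated molecules, wherever nothing else is named. The calculation gives a 22.6 kcal/mol barrier at ωB97M-V/def2-TZVP//B3LYP-D3(BJ)/def2-SVP in the gas phase, in electronic energy, above the separated molecules. As for the height of the climb, the blind forecast of 23.0 kcal/mol for the barrier in electronic energy above the separated molecules at ωB97M-V/def2-TZVP//B3LYP-D3(BJ)/def2-SVP in the gas phase was 0.4 kcal/mol too high, which counts as a hit.

I keep the saddle point and change the kind of energy. Zero-point energy comes first, and I get a 24.0 kcal/mol barrier at ωB97M-V/def2-TZVP//B3LYP-D3(BJ)/def2-SVP in the gas phase, in electronic energy with zero-point energy, above the separated molecules. Enthalpy brings a 23.3 kcal/mol barrier at ωB97M-V/def2-TZVP//B3LYP-D3(BJ)/def2-SVP in the gas phase, in enthalpy, above the separated molecules. Then comes free energy, and I write down a 38.0 kcal/mol barrier at ωB97M-V/def2-TZVP//B3LYP-D3(BJ)/def2-SVP in the gas phase, in free energy (harmonic, 1 atm), above the separated molecules.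

The treatment of low modes after Grimme places each vibration's entropy between that of a harmonic oscillator and that of a free rotor, the softer the vibration the closer to the rotor, while zero-point energy and enthalpy stay harmonic. With it I have a 38.6 kcal/mol barrier at ωB97M-V/def2-TZVP//B3LYP-D3(BJ)/def2-SVP in the gas phase, in free energy (low modes after Grimme, 1 atm), above the separated molecules. The standard state is next. I now read a 36.1 kcal/mol barrier at ωB97M-V/def2-TZVP//B3LYP-D3(BJ)/def2-SVP in the gas phase, in free energy (harmonic, 1 M), above the separated molecules. The low-mode treatment gives a 36.7 kcal/mol barrier at ωB97M-V/def2-TZVP//B3LYP-D3(BJ)/def2-SVP in the gas phase, in free energy (low modes after Grimme, 1 M), above the separated molecules.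

I return to electronic energy and change the level on the same geometries. The barrier in electronic energy above the separated molecules in the gas phase, always with the saddle point and the minima on both sides as optimised at B3LYP-D3(BJ)/def2-SVP, comes to 17.7 kcal/mol at B3LYP-D3(BJ)/def2-SVP, 21.1 kcal/mol at M06-2X/6-311+G(d,p), 21.0 kcal/mol at ωB97X-D/def2-SVP, 25.4 kcal/mol at ωB97X-D/def2-TZVP and 22.6 kcal/mol at ωB97M-V/def2-TZVP. I take the differences one at a time. First, with B3LYP-D3(BJ)/def2-SVP as the reference, M06-2X/6-311+G(d,p)//B3LYP-D3(BJ)/def2-SVP gives a barrier, counted from the separated molecules, that is 3.4 kcal/mol higher, in electronic energy in the gas phase. Next, with B3LYP-D3(BJ)/def2-SVP as the reference, ωB97X-D/def2-SVP//B3LYP-D3(BJ)/def2-SVP gives a barrier, counted from the separated molecules, that is 3.3 kcal/mol higher, in electronic energy in the gas phase. Finally, with B3LYP-D3(BJ)/def2-SVP as the reference, ωB97X-D/def2-TZVP//B3LYP-D3(BJ)/def2-SVP gives a barrier, counted from the separated molecules, that is 7.7 kcal/mol higher, in electronic energy in the gas phase.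

I surround the molecules with a continuum. At B3LYP-D3(BJ)/def2-SVP, in electronic energy, a conductor-like polarizable continuum model of acetonitrile in place of the gas phase raises the barrier, counted from the separated molecules, by 1.9 kcal/mol. Then I switch the medium: at B3LYP-D3(BJ)/def2-SVP, in electronic energy, the SMD (solvation model based on density) continuum model of toluene in place of the gas phase moves the barrier, counted from the separated molecules, by 0.9 kcal/mol: the two values count as about the same.

Where does the step lead? I find a -11.6 kcal/mol reaction energy at B3LYP-D3(BJ)/def2-SVP in the gas phase, in electronic energy, between the minima at the two ends of the path. The path ends at a -21.4 kcal/mol reaction energy at ωB97M-V/def2-TZVP//B3LYP-D3(BJ)/def2-SVP in the gas phase, in electronic energy, between the minima at the two ends of the path. The relaxed molecules show a -30.5 kcal/mol reaction energy at ωB97M-V/def2-TZVP//B3LYP-D3(BJ)/def2-SVP in the gas phase, in electronic energy, between the separate, relaxed molecules of the two sides. On the energy of the whole step, the blind forecast of -25.0 kcal/mol for the reaction energy in electronic energy between the separate, relaxed molecules of the two sides at ωB97M-V/def2-TZVP//B3LYP-D3(BJ)/def2-SVP in the gas phase was 5.5 kcal/mol too high.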